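Read the left side of `C[CH:3](C)[NH:2][C:7](N)=O>>C[C:3](C)=[NH:2].N[CH:7]=O` from the reacting atoms outward: two methyl groups and the hydrogen H3 sit on C3, and the fourth bond of C3 goes to N2. N2 carries one hydrogen of its own and links C3 to C7. C7 is a carbonyl carbon: besides N2 it bears a doubly bonded oxygen and an amino group. The reactant is a urea with an isopropyl group on one nitrogen and a free amino group as the other nitrogen. All the species drawn are neutral, with no formal charge on either side. One molecule goes in and two come out: the imine of acetone, `CC(C)=N`, and formamide, `NC=O`.

Steps of two public data sets, computed anew, with the same pattern of forming, breaking and order-changing bonds between the same elements make up its class.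

Four bonds change in this step, all among C3, N2, C7 and H3. C3-H3 breaks, and C7-H3 forms: the hydrogen passes from the isopropyl carbon to the carbonyl carbon, two atoms that are both bonded to N2 in the reactant. N2-C7 breaks, and this is the bond that parts the urea into two molecules. C3-N2 rises to a double bond. The two methyl groups on C3, the hydrogen on N2, and the oxygen and the amino group on C7 all stay where they are drawn. What is new on the product side is an imine carbon C3 joined to N2 by that double bond, and a carbonyl carbon C7 that bears H3 in the place of N2. At the saddle point C3, N2, C7 and H3 form a ring of four atoms.

Geometries from B3LYP-D3(BJ)/def2-SVP; on them electronic energies in the gas phase, barriers from the minimum at the reactant end of the path. This step's barrier reads 91.5 kcal/mol at B3LYP/def2-SVP and 90.9 kcal/mol at B3LYP-D3(BJ)/def2-SVP, a move by -0.6 kcal/mol. The 86 steps of its class computed alike show -0.3 kcal/mol in the median for that change, eight of ten between -0.7 kcal/mol and +0.2 kcal/mol: this step lies inside that span. A small median move, -0.3 kcal/mol: what counts on a next step of this class computed alike is the allowance, 0.5 kcal/mol around the barrier at B3LYP/def2-SVP with the median added: it held in eight of ten or more of these steps. On this step itself 91.5 kcal/mol with the median added gives 91.2 kcal/mol, 0.3 kcal/mol from the 90.9 kcal/mol at B3LYP-D3(BJ)/def2-SVP: within that allowance; taken as it is, the barrier at B3LYP/def2-SVP misses that at B3LYP-D3(BJ)/def2-SVP by 0.6 kcal/mol; this step is one of the 86 steps counted.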